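One bond is made and one is broken in `CC[S@:2]([CH2:6][CH:8]=[CH2:3])=[N:9]C(C)=O>>CC[S:2][N:9](C(C)=O)[CH2:3][CH:8]=[CH2:6]`: C3-N9 forms and C6-S2 breaks.

As drawn, from left to right, this step is a [2,3] rearrangement of an allyl sulfilimine to an N-allyl sulfenamide.

What is the molecule on the left? S2 carries three groups: an ethyl group, the allyl chain through C6, and N9 by a double bond. N9 bears an acetyl group. The chain runs from S2 through C6 and C8 to C3, with its carbon-carbon double bond between C8 and C3. S2 is drawn with a defined configuration.

What is the molecule on the right? S2 carries the ethyl group and a single bond to N9. N9 has three partners: S2, the acetyl carbon and C3. The chain runs from N9 through C3 and C8 to C6. No stereocentre is drawn.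

What happens to the other bonds among these atoms? C8-C6 rises to a double bond and C3-C8 drops to a single bond. The sulfur-nitrogen bond is drawn double on the left and single on the right.

What sits at the carbons of the chain? C3 and C6 each carry two hydrogens, and C8 between them carries one.

The comparison is of electronic energies in the gas phase; one set of geometries, optimised at B3LYP-D3(BJ)/def2-SVP, serves both levels; by reaction energy is meant the difference between the reactant and the product, each at its lowest located minimum.

This step's reaction energy reads -27.7 kcal/mol at B3LYP-D3(BJ)/def2-SVP and -20.9 kcal/mol at ωB97M-V/def2-TZVP; the shift is +6.8 kcal/mol.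

For this class (70 counted steps), the shift has its median at +6.8 kcal/mol; +5.8 kcal/mol to +8.2 kcal/mol holds eight of ten; this step is among those counted and lies inside that span.

For a further step of this class, the class's rule gives that step's reaction energy at ωB97M-V/def2-TZVP as the one at B3LYP-D3(BJ)/def2-SVP plus 6.8 kcal/mol; 1.4 kcal/mol is the margin, that span's farthest reach from its median; such a margin covers the move from one level to the other and says nothing of the error left at the second.

On this step -27.7 kcal/mol plus 6.8 kcal/mol gives -20.9 kcal/mol, which is the value computed at ωB97M-V/def2-TZVP to the tenth; if the 6.8 kcal/mol is left out, the gap comes to 6.8 kcal/mol.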